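Question: how high is the barrier for the rearrangement `C[C:6](C)(O)[c:1]1[cH:7][c:5]1=O>>C[C:6](C)(O)[C:5](=O)[C:1]#[CH:7]`, and what does its transition state look like?

The forecaster could see the two drawn structures, the list of changing bonds, and the method and medium to be used. It could see no energy, no distance and no bond order from the calculation. The reactant `C[C:6](C)(O)[c:1]1[cH:7][c:5]1=O` holds a three-membered ring of C1, C7 and C5, and C5 carries the carbonyl oxygen. C6 carries two methyl groups and a hydroxyl group, and it is attached to C1. In the product `[CH:7]#[C:1][C:5](=O)[C:6](C)(C)O` the ring is gone. C5-C7 breaks, C6-C1 breaks and C6-C5 forms. The reacting atoms C1, C5, C6 and C7 make up a ring of four atoms at the transition state.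

The forecaster pictured one step in which C6 would bridge C1 and C5. It reasoned that a tertiary carbon would migrate readily, since its alkyl groups and the hydroxyl oxygen should steady positive character on the bridging atom. It reasoned that the carbonyl oxygen should make C5 the natural end point of the shift. Against this, the forecaster argued that the delocalisation of the small ring would have to be given up, and that C5-C7 would have to break while the triple bond was only partly made. Weighing these effects, the forecaster guessed its value for the barrier. The forecaster expected energy to be released when the ring opens, and it concluded that the transition state should lie midway. C6 was expected to bridge almost evenly, with C6-C5 guessed a touch longer than C6-C1 since C6-C5 would still be forming.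

Now the geometry. For the forming bond, the optimised saddle point has a C6-C5 distance of 2.32 Å at the transition state, set against a C6-C5 distance of 1.54 Å at the product end of the path. The blind forecast of 2.05 Å for C6-C5 at the transition state came out 0.27 Å too short. The bond that C6 leaves starts from a C6-C1 distance of 1.50 Å at the reactant end of the path and reaches a C6-C1 distance of 2.29 Å at the transition state. On this second distance, the forecast of 1.95 Å for C6-C1 came out 0.34 Å too short. The ring bond goes from a C5-C7 distance of 1.44 Å at the reactant end of the path to a C5-C7 distance of 2.56 Å at the transition state.

How far has each bond come? Here the charges are IAO charges and the bond orders are of Wiberg's kind, in the IAO basis, at B3LYP-D3(BJ)/def2-SVP. By that count C6-C5 has covered 24% of the way to its product bond order at the transition state, while C6-C1 has covered 77% of the way to its product bond order. For the ring bond, C5-C7 has covered 90% of the way to its product bond order. Over the set, the three forming and breaking bonds have made 64% of their change in bond order on average. As to where the saddle point lies along the path, the blind forecast that the transition state would be central does not hold: this is a late transition state.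

Last comes the energy, where barriers are counted from the minimum at the reactant end of the path; unless something else is named they are given in electronic energy, in the gas phase, at M06-2X/def2-TZVP//B3LYP-D3(BJ)/def2-SVP. The calculation finds a reaction energy in electronic energy between the minima at the two ends of the path at M06-2X/def2-TZVP//B3LYP-D3(BJ)/def2-SVP in the gas phase that comes to -7.4 kcal/mol. The climb to the saddle point comes out as a barrier of 61.9 kcal/mol in electronic energy above the minimum at the reactant end of the path at M06-2X/def2-TZVP//B3LYP-D3(BJ)/def2-SVP in the gas phase. The blind forecast of 38.0 kcal/mol for the barrier in electronic energy above the minimum at the reactant end of the path at M06-2X/def2-TZVP//B3LYP-D3(BJ)/def2-SVP in the gas phase came out 23.9 kcal/mol too low.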